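`Fc1ccccc1[C@@H:2]([CH:7]=[CH2:3])[O:9][C:6]#[N:8]`

The ring in which the bonds change has six atoms, read round as C2, C7, C3, N8, C6 and O9. All six belong to one molecule, the reactant `Fc1ccccc1[C@@H:2]([CH:7]=[CH2:3])[O:9][C:6]#[N:8]`, and five links of the ring are already bonds in it; the sixth link, between N8 and C3, is absent there. C2 is a stereocentre and carries four different substituents: a hydrogen, an aromatic ring, O9 and C7. The aromatic ring is an ortho-fluorophenyl group, with the fluorine on the ring carbon next to the one attached to C2. C7 carries one hydrogen and is doubly bonded to C3, a terminal methylene carbon. O9 links C2 to C6, and C6 is triply bonded to N8, making the group on oxygen a cyano group.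

The new bond N8-C3 forms between the cyano nitrogen and the terminal methylene carbon, and O9-C2 breaks. In the same step C6-O9 rises to a double bond, C2-C7 rises to a double bond, C7-C3 drops to a single bond, and N8-C6 goes from a triple to a double bond. No atom enters or leaves, and the product `Fc1ccccc1/[CH:2]=[CH:7]\[CH2:3][N:8]=[C:6]=[O:9]` is an isomer of the reactant. The fluorophenyl group stays on C2, which keeps its hydrogen and is no longer a stereocentre. As drawn, the aromatic ring and C3 stand on the same side of the new double bond. C3 is now a methylene group between C7 and N8. N8, C6 and O9 form a terminal chain of two cumulated double bonds, attached to the carbon skeleton through nitrogen.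

As drawn, this reaction is a [3,3]-sigmatropic rearrangement of an allylic cyanate or thiocyanate to an isocyanate or isothiocyanate; a card of that class is counted over 48 such reactions that we have computed ourselves, each with a path that joins its two ends; all of them are computed here along the path that forms the new stereogenic double bond in the (Z) form, and start from an allyl cyanate or allyl thiocyanate. The level is ωB97M-V/def2-TZVP//B3LYP-D3(BJ)/def2-SVP in the gas phase, the energies are electronic, and a barrier counts from the minimum at the reactant end of the path. The card's median barrier is 17.6 kcal/mol, and eight of ten of its barriers lie between 14.2 kcal/mol and 19.8 kcal/mol. With each member left out in turn, the median of the others misses its barrier by 2.0 kcal/mol on the mean and comes within two kcal/mol for 67% of them. This reaction's own estimate, made without it, is 17.6 kcal/mol. Computed for this reaction itself, the barrier is 19.3 kcal/mol. Against the card's middle eight tenths this barrier lies inside the span. The estimate came out 1.7 kcal/mol too low, a miss about as large as the card's mean error of 2.0 kcal/mol. At the saddle point, for N8-C3 the card's middle eight tenths run from 2.40 Å to 2.65 Å, the card's estimate is 2.56 Å, the calculated length 2.60 Å; for O9-C2 the card's middle eight tenths run from 1.97 Å to 2.13 Å, the card's estimate is 2.04 Å, the calculated length 2.05 Å. By how far its bonds have changed, this is an early transition state.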